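On seeing the two structures, the forecaster thought the electronic match would be only moderate. The step as drawn runs `O=c1o[cH:7][cH:1][cH:9][cH:3]1.N#Cc1ccc([CH:4]=[CH2:5])cc1>>N#Cc1ccc([C@@H:4]2[C@@H:7]3OC(=O)[C@@H:3]([CH:9]=[CH:1]3)[CH2:5]2)cc1`. As drawn, from left to right, this step is a Diels-Alder reaction of a 2-pyrone with an alkene. Partner A is `O=c1[cH:3][cH:9][cH:1][cH:7]o1`, which bears C1, C3, C7 and C9, and partner B is `[CH2:5]=[CH:4]c1ccc(C#N)cc1`, which bears C4 and C5.

In partner A, C3 sits next to the ring carbonyl carbon and C7 sits on the ring oxygen. In partner B, C4 carries the ring with the cyano group and C5 is the methylene end. Two new bonds form, C3-C5 and C7-C4. C9-C1 rises to a double bond, while C3-C9, C1-C7 and C5-C4 each drop to a single bond.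

The forecaster reasoned that the conjugated ester made partner A electron-poor and that the para cyano group did the same to partner B. It concluded that the barrier should reflect that moderate match. The forecaster argued that partner A was a comparatively poor reactant and that the step gave up conjugation, so the transition state should sit in the middle of the path. The forecaster reasoned that C4 was the more substituted end and the better one at stabilising a radical, so C7-C4 should be the longer bond at the transition state. It expected C3-C5 to be the shorter bond.

In the calculation, the path has a single stage, and the saddle point has a single imaginary frequency of 489i cm-1. How close have the two molecules come at that point? The methylene end of partner B reaches partner A with C3-C5 measuring 2.12 Å at the transition state. The forecast of 2.12 Å for C3-C5 was exactly right, which counts as a hit. The other end of the alkene reaches partner A with C7-C4 measuring 2.26 Å. The forecast of 2.52 Å for C7-C4 was 0.26 Å too long. At the far end of the path, the new bonds show C3-C5 measuring 1.56 Å at the product end of the path and C7-C4 measuring 1.56 Å.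

Next comes the state of the bonds at the saddle point, and charges are IAO charges and bond orders are Wiberg bond orders in the IAO basis, at B3LYP-D3(BJ)/def2-SVP. The forming bonds show C3-C5 with a bond order of 0.45 at the transition state and C7-C4 with a bond order of 0.35. Around the ring of partner A stand C9-C1 with a bond order of 1.50, C3-C9 with a bond order of 1.31 and C1-C7 with a bond order of 1.35. The alkene of partner B shows C5-C4 with a bond order of 1.40. C3-C5 stands at 46% of its change in bond order, and C7-C4 stands at 37% of its change in bond order. On average the two forming bonds stand at 42% of their change in bond order. As to where the saddle point sits on the path, the blind forecast that the transition state would be central holds: the transition state is central. The two molecules there carry a net charge of 0.00 e on partner A at the transition state and a net charge of 0.00 e on partner B at the transition state.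

Now the energy, and unless something else is named, an energy here is an electronic energy at ωB97M-V/def2-TZVP on geometries from B3LYP-D3(BJ)/def2-SVP in the gas phase, and a barrier is counted from the complex of the two partners. On the orbital side, the gap from the HOMO of partner A to the LUMO of partner B at B3LYP-D3(BJ)/def2-SVP, 4.6 eV, is smaller than the gap from the HOMO of partner B to the LUMO of partner A at B3LYP-D3(BJ)/def2-SVP, 4.9 eV. What does it cost to bend the two molecules into the shapes they have at the saddle point? The electronic distortion energy of partner A at B3LYP-D3(BJ)/def2-SVP in the gas phase, 22.6 kcal/mol, is larger than that of partner B, 11.9 kcal/mol. The 22.6 kcal/mol of electronic energy to distort partner A, the 11.9 kcal/mol of electronic energy to distort partner B and the electronic interaction energy of -19.7 kcal/mol between them add up to the barrier of 14.8 kcal/mol in electronic energy above the separated molecules at B3LYP-D3(BJ)/def2-SVP in the gas phase. The step as a whole delivers a reaction energy of -22.5 kcal/mol in electronic energy between the minima at the two ends of the path at ωB97M-V/def2-TZVP//B3LYP-D3(BJ)/def2-SVP in the gas phase. The climb itself comes out as a barrier of 25.4 kcal/mol in electronic energy above the complex of the two partners at ωB97M-V/def2-TZVP//B3LYP-D3(BJ)/def2-SVP in the gas phase. The blind forecast of 24.0 kcal/mol for the barrier in electronic energy above the complex of the two partners at ωB97M-V/def2-TZVP//B3LYP-D3(BJ)/def2-SVP in the gas phase was 1.4 kcal/mol too low, which counts as a hit.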